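`CC[C@H]1[C@H](C)[C@@H:5]2[CH:8]=[CH:3][C@H:2]1[C:1](=O)[O:7]2>>O=[C:1]=[O:7].CC[C@H]1[C@H](C)[CH:5]=[CH:8][CH:3]=[CH:2]1`

`C[C@H]1[C@H](Cl)[C@@H:2]2[C:1](=O)[O:7][C@H:5]1[CH:8]=[CH:3]2>>O=[C:1]=[O:7].C[C@H]1[C@H](Cl)[CH:2]=[CH:3][CH:8]=[CH:5]1`

Taken from left to right as drawn, each of the two reactions is a retro-Diels-Alder loss of carbon dioxide from the bicyclic adduct of a 2-pyrone and an alkene.

In both reactions the labelled atoms are the same, and so are the bonds that change between them. On the left-hand side, the ethyl member and the chloro member each show one bicyclic molecule: a six-membered carbon ring spanned by a lactone bridge of two atoms, with one carbon-carbon double bond in the ring. On the right-hand side, each shows two molecules: carbon dioxide, which holds C1 and O7, and a cyclohexadiene.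

Two bonds of the left-hand side are gone on the right-hand side: C2-C1 breaks, and C5-O7 breaks. In the ring, C2-C3 rises to a double bond, C8-C5 rises to a double bond, and C3-C8 drops to a single bond. In the carbon dioxide, O7-C1 rises to a double bond.

The one group that is changed sits on an unlabelled ring carbon: the ethyl member has an ethyl group there, and the chloro member has a chlorine atom. On both sides of both reactions, that ring carbon is bonded to C2. The group therefore stands next to an atom whose bonds change, and on none of the labelled atoms.

Lower means more negative or less positive, and a lower member is named only where the two differ by more than 1.0 kcal/mol; structures are not part of the comparison: reactants and products are those optimised at B3LYP-D3(BJ)/def2-SVP for both levels; one definition serves both members: right-hand side less left-hand side, taken between the separate, relaxed molecules of the two sides; neither the kind of energy nor the medium changes: each number is an electronic reaction energy in the gas phase.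

The reaction energies at M06-2X/def2-TZVP are -1.4 kcal/mol (the ethyl member) and -4.1 kcal/mol (the chloro member): a difference of 2.7 kcal/mol, and the chloro member lies lower.

At ωB97M-V/def2-TZVP, 0.3 kcal/mol is computed as the reaction energy of the ethyl member, -2.5 kcal/mol as that of the chloro member, so that the chloro member lies 2.8 kcal/mol lower.

Subtracting the ethyl member's reaction energy from the chloro member's gives the energy of a formal exchange: the chloro member's reaction forwards, the ethyl member's backwards.

The step from M06-2X/def2-TZVP to ωB97M-V/def2-TZVP changes the reaction energy of the ethyl member by +1.7 kcal/mol and that of the chloro member by +1.6 kcal/mol; with its sign, the difference is -2.7 kcal/mol before and -2.8 kcal/mol after the change, 0.1 kcal/mol apart.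

In this class, where 115 pairs of 117 reactions are counted, the median sizes are 1.5 kcal/mol for the shift of a reaction energy and 0.2 kcal/mol for the change of a difference; in eight pairs out of ten the change stays at 0.4 kcal/mol or less; 62 pairs can be ranked at M06-2X/def2-TZVP, and at ωB97M-V/def2-TZVP the ranking is unchanged in 58, reversed in none and lost, as too close, in 4; this pair was itself counted for the class.

For a pair of the class that was not counted, the difference at M06-2X/def2-TZVP is kept as the estimate at ωB97M-V/def2-TZVP, with 0.4 kcal/mol either way covering eight cases out of ten; the lower member stays the lower in 58 of 62 pairs that can be ranked; one reaction energy alone shifts by 1.5 kcal/mol in the median, at least double the 0.2 kcal/mol of a difference; the accuracy of either level is not what these counts test.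

The rule, applied to this pair, misses by 0.1 kcal/mol, within the 0.4 kcal/mol allowed; the ranking is the same both times: the chloro member lies lower at M06-2X/def2-TZVP and at ωB97M-V/def2-TZVP.

How often such an estimate holds was counted on some computed cases of the class; for further cases it may hold less often.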